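Which bonds have to be made and broken in `FC(F)(F)c1ccc([C:3]([CH:7]=[CH2:8])=[N+:6]=[N-:1])cc1>>FC(F)(F)c1ccc([C:3]2=[CH:7][CH2:8][N:1]=[N:6]2)cc1`?

The step drawn here, read from left to right, is a 1,5-electrocyclisation of a vinyldiazo compound to a 3H-pyrazole.

One bond is made, C8-N1, and no bond is broken outright. It joins the methylene end of the vinyl group to the terminal nitrogen of the diazo group.

What does the reactant carry at these atoms? C3 bears three groups: the diazo group through N6, the vinyl group through C7, and a benzene ring with a trifluoromethyl group at the para position. In the diazo group N6 carries the positive formal charge and N1 the negative one, and the molecule as a whole is neutral. C7 bears one hydrogen and C8 bears two.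

Which other bonds differ between the two drawings? C8-C7 drops to a single bond. C7-C3 rises to a double bond. The carbon-nitrogen bond at C3, drawn double in the reactant, is single in the product.

What is new in the product? A five-membered ring holds C3, C7, C8, N1 and N6, and the formal charges are gone. C8 is now a ring methylene between C7 and N1, and C3 bears the benzene ring as a substituent on the new ring.

Counted from the reactant at its lowest located minimum: electronic energies, gas phase, geometries from B3LYP-D3(BJ)/def2-SVP throughout. The barrier of this step: 24.0 kcal/mol at B3LYP-D3(BJ)/def2-SVP; 24.2 kcal/mol at B3LYP-D3(BJ)/def2-TZVP; the move, +0.2 kcal/mol. Of its class 65 steps are computed alike: for them that move has a median of +0.1 kcal/mol, and eight of ten lie between -0.6 kcal/mol and +0.3 kcal/mol: this step lies inside that span. In the median the class hardly moves, by +0.1 kcal/mol: what matters is the allowance; take the barrier at B3LYP-D3(BJ)/def2-SVP of a next step computed alike and add the median of its class; the barrier at B3LYP-D3(BJ)/def2-TZVP should lie within 0.7 kcal/mol of that: it held in eight of ten or more of these steps. Taken as it is, this step's barrier at B3LYP-D3(BJ)/def2-SVP misses the one at B3LYP-D3(BJ)/def2-TZVP by 0.2 kcal/mol; with the median added the sum reads 24.1 kcal/mol and misses by 0.1 kcal/mol: within the allowance. The 65 steps counted include this step.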